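`COC(=O)[N:1]=[N+:9]=[N-:6].FC(F)[C:5]#[CH:2]`

How high is the barrier when an azide closes a ring onto a triple bond, how does it change with the group on C5, and what else changes along with it?

Let us start with the bonds, taking the difluoromethyl member as drawn, `COC(=O)[N:1]=[N+:9]=[N-:6].FC(F)[C:5]#[CH:2]>>COC(=O)[n:1]1[n:9][n:6][cH:2][c:5]1C(F)F`. Two bonds have to be made, N1-C5 and N6-C2. Nothing has to break outright: every atom of the two molecules stays in the product. N1 carries the methoxycarbonyl group, N9 is bonded to both N1 and N6, and N6 is bonded to N9 alone. C2 carries a hydrogen, and C5 carries the group that varies. The product, `COC(=O)n1nncc1C(F)F`, has a five-membered ring.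

The azide, `COC(=O)[N:1]=[N+:9]=[N-:6]`, is the same in all four members. The difference sits on the other molecule: `[CH:2]#[C:5]C(F)F` for difluoromethyl, `[CH:2]#[C:5]c1ncco1` for oxazol-2-yl, `[CH:2]#[C:5]CC(=O)OC` for (methoxycarbonyl)methyl and `[CH:2]#[C:5]C(OC)OC` for dimethoxymethyl. Each group stands on C5 itself, the atom that meets N1. In the difluoromethyl and dimethoxymethyl members, C5 is joined to a carbon that holds one hydrogen and two like atoms, fluorine in one and the oxygen of a methoxy group in the other. In the (methoxycarbonyl)methyl member, a methylene stands between C5 and the ester group. In the oxazol-2-yl member, C5 is bound directly to a ring carbon that lies between the ring's oxygen and nitrogen.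

So how high is each barrier, and which quantity moves along with it? One convention covers the energies: the setting, unless another is named: electronic energy, ωB97M-V/def2-TZVP//B3LYP-D3(BJ)/def2-SVP, the gas phase, with a barrier measured from the separated molecules. Set the (methoxycarbonyl)methyl and dimethoxymethyl members side by side: the barrier in electronic energy above the separated molecules at ωB97M-V/def2-TZVP//B3LYP-D3(BJ)/def2-SVP in the gas phase for the (methoxycarbonyl)methyl member, 17.6 kcal/mol, and that for the dimethoxymethyl member, 18.5 kcal/mol, are about the same. Next come the other two: the barrier in electronic energy above the separated molecules at ωB97M-V/def2-TZVP//B3LYP-D3(BJ)/def2-SVP in the gas phase for the oxazol-2-yl member, 20.4 kcal/mol, is higher than that for the difluoromethyl member, 19.3 kcal/mol. The series as a whole spans a range of 2.8 kcal/mol between the lowest and the highest value of the barrier in electronic energy above the separated molecules at ωB97M-V/def2-TZVP//B3LYP-D3(BJ)/def2-SVP in the gas phase in the series.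

Now to the transition state itself. A word on terms: bond orders are Wiberg bond orders in the IAO basis and charges are IAO charges, at B3LYP-D3(BJ)/def2-SVP. As for its position on the path, the transition state is early in all four members. How far apart are the atoms of the two new bonds at that point? N1-C5 at the transition state of the difluoromethyl member, 2.19 Å, is longer than N6-C2, 2.15 Å, and N6-C2 at the transition state of the dimethoxymethyl member, 2.13 Å, is shorter than N1-C5, 2.21 Å. N1-C5 at the transition state of the (methoxycarbonyl)methyl member, 2.24 Å, is longer than N6-C2, 2.11 Å, and N1-C5 at the transition state of the oxazol-2-yl member, 2.27 Å, is longer than N6-C2, 2.06 Å. In bond order, N1-C5 has made 19% of its change in bond order at the transition state of the oxazol-2-yl member, and N6-C2 has made 27% of its change in bond order.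

Do the N1-C5 distances at the transition state go along with the barrier?

Among the four members, in two of the three pairs that differ in both, the lower barrier in electronic energy above the separated molecules at ωB97M-V/def2-TZVP//B3LYP-D3(BJ)/def2-SVP in the gas phase goes with the shorter N1-C5 distance at the transition state, in the other one with the longer: the two do not go one way together; in one further pair the barrier differs though that distance does not.

Now the charges. The two carbons of the triple bond are the atoms to read. In rising order of the charge on C2 at the transition state: the (methoxycarbonyl)methyl member, -0.22 e, and the dimethoxymethyl member, -0.21 e, about the same; the difluoromethyl member, -0.18 e, and the oxazol-2-yl member, -0.17 e, about the same. In rising order of the charge on C5 at the transition state: the difluoromethyl member, -0.02 e; the dimethoxymethyl member, 0.01 e, and the oxazol-2-yl member, 0.01 e, about the same; the (methoxycarbonyl)methyl member, 0.04 e.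

Does the charge on C5 go along with the barrier?

Among the four members, in two of the three pairs that differ in both, the lower barrier in electronic energy above the separated molecules at ωB97M-V/def2-TZVP//B3LYP-D3(BJ)/def2-SVP in the gas phase goes with the more positive charge on C5 at the transition state, in the other one with the more negative: the two do not go one way together; in one further pair the barrier differs though that charge does not.

The remaining quantity is the reaction energy, from the separate molecules to the ring product. In rising order of the reaction energy in electronic energy between the separate, relaxed molecules of the two sides at ωB97M-V/def2-TZVP//B3LYP-D3(BJ)/def2-SVP in the gas phase: the (methoxycarbonyl)methyl member, -69.6 kcal/mol; the difluoromethyl member, -68.5 kcal/mol, and the dimethoxymethyl member, -67.8 kcal/mol, about the same; the oxazol-2-yl member, -64.3 kcal/mol.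

Does the reaction energy go along with the barrier here?

Among the four members, in every pair that differs in both, the lower barrier in electronic energy above the separated molecules at ωB97M-V/def2-TZVP//B3LYP-D3(BJ)/def2-SVP in the gas phase goes with the lower reaction energy between the separate, relaxed molecules of the two sides.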